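Straight off the drawing, the groups at the reacting atoms: `CS[C:3](=[S:9])[O:7][CH2:8][CH2:6]c1ccc(C)cc1>>CS[C:3]([SH:9])=[O:7].Cc1ccc([CH:6]=[CH2:8])cc1`. The step drawn here, read from left to right, is a Chugaev elimination. The reactant `CS[C:3](=[S:9])[O:7][CH2:8][CH2:6]c1ccc(C)cc1` is one chain with a thiocarbonyl unit at one end and a para-tolyl ring at the other. C3 is the thiocarbonyl carbon: it carries S9 through a double bond, a methylsulfanyl group, and O7. O7 is singly bonded to C3 and to C8, a methylene carbon. C8 is joined to C6, a second methylene carbon, which bears the para-tolyl ring and two hydrogens, one of them H6. Reading along the chain gives S9, C3, O7, C8, C6, H6, and in the reactant S9 and H6 have no bond between them.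

Now the changes. H6 moves from carbon to sulfur: H6-S9 forms and H6-C6 breaks. C8-O7 breaks too, and this cuts the molecule in two. That makes one bond formed and two broken, plus three bonds that change order in the same step. At the saddle point the reacting atoms form a ring of six atoms. The methylsulfanyl group and the para-tolyl ring stay out of the list of changing bonds.

Two molecules come out. One is para-methylstyrene, `[CH2:8]=[CH:6]c1ccc(C)cc1`, where C6-C8 is the new double bond, C6 bears the para-tolyl ring and one hydrogen, and C8 bears two hydrogens. The other is `CS[C:3](=[O:7])[SH:9]`, where O7-C3 is the new double bond, C3-S9 is now single, and S9 bears the former H6.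

The geometries come from B3LYP-D3(BJ)/def2-SVP; the barriers, electronic energies in the gas phase, count from the reactant at its lowest located minimum. From M06-2X/def2-TZVP to ωB97M-V/def2-TZVP this step's barrier goes from 45.5 kcal/mol to 44.2 kcal/mol: by -1.3 kcal/mol. Among the 73 steps of its class computed alike the median move is -1.6 kcal/mol; between -2.0 kcal/mol and -1.1 kcal/mol lie eight of ten: this step lies inside that span. What to allow for on a next step of this class computed alike: 0.5 kcal/mol around the barrier at M06-2X/def2-TZVP with the class's median added, as in eight of ten or more of these steps. On this step itself 45.5 kcal/mol with the median added gives 43.9 kcal/mol, 0.3 kcal/mol from the 44.2 kcal/mol at ωB97M-V/def2-TZVP: within that allowance; without the median added the miss is 1.3 kcal/mol; this step is itself among the 73 steps counted.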